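In `C[CH:6]=[C:8]=O.N#Cc1cccc([CH:1]=[O:7])c1>>C[C@H:6]1[C:8](=O)[O:7][C@H:1]1c1cccc(C#N)c1`, the bonds to be made are C6-C1 and C8-O7, and the bonds that lose order are C6-C8 and C1-O7. The left-hand side holds two molecules. The ketene `C[CH:6]=[C:8]=O` is methylketene, its cumulated chain running from C6 through C8 to an unlabelled oxygen. The aldehyde `N#Cc1cccc([CH:1]=[O:7])c1` is a benzaldehyde with a cyano group on the aromatic ring, and its carbonyl group consists of C1 and O7. The right-hand side holds one molecule, `C[C@H:6]1[C:8](=O)[O:7][C@H:1]1c1cccc(C#N)c1`. As drawn, from left to right, this step is a [2+2] cycloaddition of a ketene with a carbonyl compound to a beta-lactone.

Each reacting atom can be described from the drawing. C6 carries a methyl group and one hydrogen, and it is doubly bonded to C8 in the ketene. C8 carries no hydrogen; its neighbours in the ketene are C6 and the unlabelled oxygen, and that oxygen stays on C8 as the carbonyl oxygen of the lactone. C1 carries one hydrogen and the aryl ring, and the cyano group stands meta to C1 on that ring. O7 has C1 as its only neighbour in the aldehyde.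

The new bond C6-C1 joins the methyl-bearing carbon of the ketene to the aryl-bearing carbon of the aldehyde. The new bond C8-O7 joins the central carbon of the ketene to the aldehyde oxygen. C6-C8 drops to a single bond, and C1-O7 drops to a single bond. The methyl group, the aryl ring and the cyano group keep their connections as drawn.

The drawn product holds a four-membered ring of three carbons and one oxygen. Walking round this ring from C6 leads to C8, then O7, then C1, and back to C6. C8 is thus the carbonyl carbon of the lactone, and O7 is its ring oxygen. C6 stands next to that carbonyl carbon and still bears the methyl group and one hydrogen. C1 stands next to the ring oxygen and still bears the aryl ring and one hydrogen. C6 and C1 are both drawn as stereocentres.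

Counted from the complex of the two partners, the energies are electronic, at B3LYP-D3(BJ)/def2-SVP in the gas phase; how far a bond has come is measured by the share made of its change in Wiberg bond order from end to end of the path. The barrier comes to 24.4 kcal/mol, the reaction energy to -24.5 kcal/mol. The saddle point has C6-C1 at 2.45 Å (bond order 0.25) and C8-O7 at 1.71 Å (bond order 0.50). 37%: so far, on the mean, the two forming bonds have come at the saddle point; over 342 steps of the class, computed alike, the median is 34%, and the middle eight tenths run from 29% to 41%: this step lies inside that span. Up to a reaction energy of -30.7 kcal/mol, their median, these steps make up the more downhill half, with saddle points at a median of 32%; the other half at 36%: 4 points apart, the more downhill half the less far along, but step by step the tie is weak (a correlation of +0.33 between reaction energy and progress; under +0.50): in this class the two halves do not part clearly; this step is of the less downhill half. Three classes computed alike, in the order of their median reaction energies, each with that median and with the median of how far the bonds have come at its saddle points: an allylboration of an aldehyde, 67 steps: -36.4 kcal/mol, 38%; this step's class, 342 steps: -30.7 kcal/mol, 34%; a [1,7]-sigmatropic hydrogen shift, 67 steps: -3.7 kcal/mol, 49%. In this step's class the bonds have come within 7 points of the class's median in eight of ten or more of the steps: so much to allow for on a next step of the class.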